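`Br[c:9]1nc[cH:3][n:7][n:6]1.C[Si](C)(C)C[C:8]#[CH:1]`

Bromine sits on C9 in `Br[c:9]1nc[cH:3][n:7][n:6]1.C[Si](C)(C)C[C:8]#[CH:1]>>C[Si](C)(C)C[c:8]1[cH:3]cn[c:9](Br)[cH:1]1.[N:7]#[N:6]`, a ring carbon flanked by N6 and a further ring nitrogen. C3, the other reacting ring carbon, carries a hydrogen and stands next to N7. On the alkyne, C1 is the terminal carbon with its hydrogen, and C8 carries a methylene group bearing the trimethylsilyl group. The step drawn here, read from left to right, is a Diels-Alder reaction of a triazine or pyridazine with an alkyne in which dinitrogen leaves in the same kinetic step. From the saddle point the path followed at this level leads down to the aromatic ring and dinitrogen and passes the bicyclic adduct's geometry without stopping at a minimum. The six-membered ring of `Br[c:9]1nc[cH:3][n:7][n:6]1` holds three nitrogen atoms, and N6 and N7 are bonded to each other. The partner `[CH:1]#[C:8]C[Si](C)(C)C` is a terminal alkyne, with the triple bond between C1 and C8. C9-C1 forms and C3-C8 forms. C9-N6 breaks and N7-C3 breaks, and N6 and N7 leave as dinitrogen, `N#N`. The new six-membered ring of `C[Si](C)(C)C[c:8]1[cH:3]cn[c:9](Br)[cH:1]1` is a pyridine: C9 now bears bromine, a ring nitrogen and C1, while C8 bears C1, C3 and the trimethylsilylmethyl group. On geometries from B3LYP-D3(BJ)/def2-SVP throughout: electronic energies in the gas phase, with barriers from the separated molecules. The barrier of this step: 29.2 kcal/mol at B3LYP/def2-SVP; 18.1 kcal/mol at B3LYP-D3(BJ)/def2-SVP; the move, -11.1 kcal/mol. Computed alike, 296 steps of its class show a median move of -10.0 kcal/mol; eight of ten moves range from -11.9 kcal/mol to -8.5 kcal/mol: this step lies inside that span. An estimate for a next step of the class computed alike: its barrier at B3LYP/def2-SVP and the class's median on top, 1.9 kcal/mol either way, for the barrier at B3LYP-D3(BJ)/def2-SVP; eight of ten or more of the counted steps bear that out. By themselves this step's two barriers differ by 11.1 kcal/mol; the sum with the median is 19.2 kcal/mol, 1.1 kcal/mol the distance left: within the allowance. The 296 steps counted include this step.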